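`C=[C:4]1[O:6][C:8](=O)[CH:3]1C`

The bonds that change lie in a ring of four reacting atoms at the saddle point: C3, C4, O6 and C8. In the reactant `C=[C:4]1[O:6][C:8](=O)[CH:3]1C` these atoms are joined as C3-C4, C4-O6, C8-O6 and C3-C8. C4 also carries a methylene group outside the ring through a double bond, C8 carries a carbonyl oxygen, and C3 carries a methyl group and one hydrogen. The products are `C=[C:4]=[CH:3]C` and `O=[C:8]=[O:6]`. Reading from one side to the other, C3-C8 breaks and C4-O6 breaks. The two remaining bonds stay, one in each fragment: C3-C4 rises to a double bond, which makes C4 the central carbon of two cumulated double bonds, and C8-O6 rises to a double bond, which gives C8 its second double bond to oxygen. No atom migrates and no new bond is made between atoms that were apart; the molecule is divided into two pieces across the ring.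

The saddle point of this step and the minima on both sides of it were optimised at B3LYP-D3(BJ)/def2-SVP in the gas phase; the other levels are single points on those geometries. As a convention, energies are given in electronic energy at B3LYP-D3(BJ)/def2-SVP in the gas phase, unless something else is named, and a barrier is counted from the minimum at the reactant end of the path. Two questions are open. How high is the barrier to the division of the molecule? What does the change to another level do to that number, with the structures left as they are?

The shifts come before the barriers themselves, one level after the other. Set against B3LYP-D3(BJ)/def2-SVP, M06-2X/def2-TZVP//B3LYP-D3(BJ)/def2-SVP raises the barrier, counted from the minimum at the reactant end of the path, by 4.3 kcal/mol, both in electronic energy in the gas phase. For the remaining level, set against B3LYP-D3(BJ)/def2-SVP, ωB97M-V/def2-TZVP//B3LYP-D3(BJ)/def2-SVP raises the barrier, counted from the minimum at the reactant end of the path, by 3.4 kcal/mol, both in electronic energy in the gas phase.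

The barriers stand in the same order of levels: with the saddle point and the minima on both sides kept as optimised at B3LYP-D3(BJ)/def2-SVP, the barrier in electronic energy above the minimum at the reactant end of the path in the gas phase comes to 48.0 kcal/mol at B3LYP-D3(BJ)/def2-SVP, 52.3 kcal/mol at M06-2X/def2-TZVP and 51.4 kcal/mol at ωB97M-V/def2-TZVP.

What remains is the energy between the two ends of the path, from the intact reactant to the separated pair of fragments. The geometry's own level yields a reaction energy of -3.4 kcal/mol in electronic energy between the minima at the two ends of the path at B3LYP-D3(BJ)/def2-SVP in the gas phase. The next calculation has a reaction energy of -3.1 kcal/mol in electronic energy between the minima at the two ends of the path at M06-2X/def2-TZVP//B3LYP-D3(BJ)/def2-SVP in the gas phase. The third level returns a reaction energy of -1.3 kcal/mol in electronic energy between the minima at the two ends of the path at ωB97M-V/def2-TZVP//B3LYP-D3(BJ)/def2-SVP in the gas phase.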